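The 4-cyanophenyl member: `N#Cc1ccc([C:3]2=[C:2](C(F)(F)F)[CH2:5][O:4][C:9](=O)[CH2:1]2)cc1>>N#Cc1ccc([C:3]([C:2](C(F)(F)F)=[CH2:5])=[CH2:1])cc1.O=[C:9]=[O:4]`. The chloro member: `O=[C:9]1[CH2:1][C:3](Cl)=[C:2](C(F)(F)F)[CH2:5][O:4]1>>O=[C:9]=[O:4].FC(F)(F)[C:2]([C:3](Cl)=[CH2:1])=[CH2:5]`. Read from left to right, both reactions drawn here are of one class: each is a retro-hetero-Diels-Alder loss of carbon dioxide from a 3,6-dihydro-2-pyranone to a diene.

Constant across both: a six-membered cyclic ester with one ring double bond, and a trifluoromethyl group on one carbon of that double bond. Going round the ring of either reactant, C9 is the carbonyl carbon, bonded to the ring oxygen O4 and to the methylene C1. C1 is bonded to C3, C3 is double-bonded to C2, C2 carries the trifluoromethyl group and is bonded to the methylene C5, and C5 is bonded to O4. The bonds that break are C1-C9 and C5-O4, and no bond forms between atoms that start apart. C1-C3, C2-C5 and O4-C9 each rise to a double bond, and C3-C2 drops to a single bond. C9 and O4 leave with the carbonyl oxygen as carbon dioxide. The chain C1, C3, C2, C5 stays behind as a diene with methylene ends at C1 and C5.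

The one change is the group on C3: in the 4-cyanophenyl member a benzene ring with a cyano group para to C3, in the chloro member a chlorine atom. C3 keeps both its carbon neighbours, and it sits next to C1, which loses its bond to C9. The group stays on C3 in the diene.

No structure is optimised anew for either level: the geometries are those of B3LYP-D3(BJ)/def2-SVP; the kind of energy and the medium stay the same throughout: electronic energy, in the gas phase; which barrier is the lower is said only for gaps over 1.0 kcal/mol; a barrier means, for both members, the height above the reactant at its lowest located minimum. The barriers at B3LYP-D3(BJ)/def2-SVP are 38.4 kcal/mol for the 4-cyanophenyl member and 39.8 kcal/mol for the chloro member; the gap is 1.4 kcal/mol, and the lower barrier is the 4-cyanophenyl member's. At ωB97M-V/def2-TZVP one finds a barrier of 44.2 kcal/mol for the 4-cyanophenyl member and of 44.8 kcal/mol for the chloro member, a gap of 0.6 kcal/mol: too close to call. Set against B3LYP-D3(BJ)/def2-SVP, ωB97M-V/def2-TZVP moves the 4-cyanophenyl member's barrier by +5.8 kcal/mol and the chloro member's by +5.0 kcal/mol: the gap (the chloro member's barrier less the 4-cyanophenyl member's) goes from +1.4 kcal/mol to +0.6 kcal/mol and so moves by 0.8 kcal/mol. For the 388 pairs counted in this class, which 307 reactions make up, a single barrier moves by a median of 5.7 kcal/mol, the gap of a pair by a median of 0.6 kcal/mol, signs left aside; eight of ten gaps stay within 1.3 kcal/mol; taken over the 268 pairs whose gap is called at B3LYP-D3(BJ)/def2-SVP: the same order at ωB97M-V/def2-TZVP in 227, the other order in none, too close to call in 41; the class's count takes in this pair too. With a further pair of the class in view, carry the gap over from B3LYP-D3(BJ)/def2-SVP to ωB97M-V/def2-TZVP unchanged and allow 1.3 kcal/mol, which covers eight cases of ten; against a gap's 0.6 kcal/mol, a barrier's own median move is 5.7 kcal/mol: twice as much or more; these numbers leave aside how near either level comes to the truth. Worked on this pair: a move of 0.8 kcal/mol, within the allowance of 1.3 kcal/mol; and the order that is called at B3LYP-D3(BJ)/def2-SVP cannot be called at ωB97M-V/def2-TZVP.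

How often such an estimate holds was counted on some computed cases of the class; for further cases it may hold less often.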